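`CC(=O)O[C@@H:6]1[C:5](=O)[CH:1]=[C:2]1c1ccccc1`

An acetoxy group stands on C6, and C6 also carries one hydrogen. Next to C6 lies C5, the carbonyl carbon. The phenyl group stands on the other neighbour of C6, which is C2. C2 has a double bond to C1, and C1 carries one hydrogen. The ring as drawn has four carbons.

I write the step out: `CC(=O)O[C@@H:6]1[C:5](=O)[CH:1]=[C:2]1c1ccccc1>>CC(=O)O/[CH:6]=[C:2](\c1ccccc1)[CH:1]=[C:5]=O`. Reading across, C5-C6 breaks. C5-C1 rises to a double bond. C2-C6 rises to a double bond. C1-C2 drops to a single bond. C5 keeps its oxygen, and the ring is gone on the right-hand side.

As drawn, from left to right, this step is an electrocyclic ring opening of a cyclobutenone to a vinylketene.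

I take the geometry from B3LYP-D3(BJ)/def2-SVP in gas phase. The saddle point and the minima on both sides were optimised there, and every other level is a single point on those geometries. Three things are open. How high is the barrier to this ring opening? How far does that number differ from level to level? And where do the two sides lie against each other?

The level is B3LYP-D3(BJ)/def2-SVP in the gas phase and the energies are given in electronic energy, unless something else is named; a barrier is counted from the reactant at its lowest located minimum.

I start with the geometry's own level, where the step has to pass a barrier in electronic energy above the reactant at its lowest located minimum at B3LYP-D3(BJ)/def2-SVP in the gas phase that comes to 23.6 kcal/mol. I go through the single points one at a time now. The first one has a barrier in electronic energy above the reactant at its lowest located minimum at B3LYP/def2-SVP//B3LYP-D3(BJ)/def2-SVP in the gas phase that comes to 23.5 kcal/mol. Then I note a barrier in electronic energy above the reactant at its lowest located minimum at B3LYP/6-31G(d)//B3LYP-D3(BJ)/def2-SVP in the gas phase that comes to 24.0 kcal/mol. The third single point shows a barrier in electronic energy above the reactant at its lowest located minimum at B3LYP-D3(BJ)/6-31G(d)//B3LYP-D3(BJ)/def2-SVP in the gas phase that comes to 24.2 kcal/mol. Now I turn to the next functional, which has a barrier in electronic energy above the reactant at its lowest located minimum at M06-2X/6-311+G(d,p)//B3LYP-D3(BJ)/def2-SVP in the gas phase that comes to 26.1 kcal/mol. The list closes with a barrier in electronic energy above the reactant at its lowest located minimum at ωB97X-D/6-311+G(d,p)//B3LYP-D3(BJ)/def2-SVP in the gas phase that comes to 27.8 kcal/mol.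

Now the two sides of the step, the ring on the left and the open chain on the right. I begin again at the geometry's own level, with a reaction energy of 1.0 kcal/mol in electronic energy between the separate, relaxed molecules of the two sides at B3LYP-D3(BJ)/def2-SVP in the gas phase. The first single point brings a reaction energy of 1.3 kcal/mol in electronic energy between the separate, relaxed molecules of the two sides at B3LYP/def2-SVP//B3LYP-D3(BJ)/def2-SVP in the gas phase. I write down a reaction energy of 3.5 kcal/mol in electronic energy between the separate, relaxed molecules of the two sides at B3LYP/6-31G(d)//B3LYP-D3(BJ)/def2-SVP in the gas phase. The third entry is a reaction energy of 3.1 kcal/mol in electronic energy between the separate, relaxed molecules of the two sides at B3LYP-D3(BJ)/6-31G(d)//B3LYP-D3(BJ)/def2-SVP in the gas phase. The step then carries a reaction energy of 1.2 kcal/mol in electronic energy between the separate, relaxed molecules of the two sides at M06-2X/6-311+G(d,p)//B3LYP-D3(BJ)/def2-SVP in the gas phase. I end this list with a reaction energy of 4.7 kcal/mol in electronic energy between the separate, relaxed molecules of the two sides at ωB97X-D/6-311+G(d,p)//B3LYP-D3(BJ)/def2-SVP in the gas phase.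

That leaves the second question, the distance of each barrier from the one I started with. I keep the order of the levels. In electronic energy in the gas phase, the change from B3LYP-D3(BJ)/def2-SVP to B3LYP/def2-SVP//B3LYP-D3(BJ)/def2-SVP moves the barrier, counted from the reactant at its lowest located minimum, by 0.2 kcal/mol, which counts as about the same. For the next single point, in electronic energy in the gas phase, the change from B3LYP-D3(BJ)/def2-SVP to B3LYP/6-31G(d)//B3LYP-D3(BJ)/def2-SVP moves the barrier, counted from the reactant at its lowest located minimum, by 0.4 kcal/mol, which counts as about the same. On to the third: in electronic energy in the gas phase, the change from B3LYP-D3(BJ)/def2-SVP to B3LYP-D3(BJ)/6-31G(d)//B3LYP-D3(BJ)/def2-SVP moves the barrier, counted from the reactant at its lowest located minimum, by 0.6 kcal/mol, which counts as about the same. With the next functional, in electronic energy in the gas phase, the change from B3LYP-D3(BJ)/def2-SVP to M06-2X/6-311+G(d,p)//B3LYP-D3(BJ)/def2-SVP raises the barrier, counted from the reactant at its lowest located minimum, by 2.5 kcal/mol. For the final single point, in electronic energy in the gas phase, the change from B3LYP-D3(BJ)/def2-SVP to ωB97X-D/6-311+G(d,p)//B3LYP-D3(BJ)/def2-SVP raises the barrier, counted from the reactant at its lowest located minimum, by 4.1 kcal/mol.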